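The part that moves here is the bond from a carbonyl carbon to an amide nitrogen, and that nitrogen also holds a hydrogen and an aromatic ring carbon. First drawing, molecule A: `Cc1ncc2cc(-c3c(Cl)cccc3Cl)[c:4]([NH:5][C:1](=[O:2])[CH:6](C)C)nc2n1`. Second drawing, molecule B: `CCCS(=O)(=O)Nc1ccc(F)[c:10]([NH:7][C:11](=[O:8])[c:13]2csc3c(N)nc[n:9]c32)c1Cl`. The step, each time, is a turn about the bond from carbon to nitrogen in an N-aryl amide. What's alike at the moving part: C1-N5 and C11-N7 each link a carbonyl carbon, with O2 or O8 on it, to a nitrogen carrying H5 or H7 and a ring carbon, C4 or C10. The neural network potential OrbMol v2 produced the geometries and energies. Now what differs there. In molecule A, C1 also holds C6, a carbon with two methyl groups, and C4 sits in a pyridine ring between a ring nitrogen and a carbon bearing a dichlorophenyl group. In molecule B, C11 also holds C13, a thiophene carbon in a fused ring system, and C10 sits in a benzene ring between a carbon with fluorine and a carbon with chlorine. The fusion carbon next to C13 holds N9, a pyrimidine nitrogen, worth marking on the sketch alongside H7.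

Molecule A first, then. The side of O2 of molecule A is held by H5 in the first minimum and by C4 in the second minimum. C1-N5 of molecule A is 1.40 Å in the first minimum, 1.46 Å at the saddle point and 1.39 Å in the second minimum. A turn about C4-N5 of molecule A comes with the motion, and C1-C6 of molecule A turns as well on the way. A single saddle point was found in each molecule, and more may exist. Next, the second drawing. C10 and H7 of molecule B trade places: C10 is on the side of O8 in the first minimum, H7 in the second minimum. C11-N7 of molecule B moves from 1.37 Å through 1.44 Å at the transition state to 1.37 Å. The contact H7···N9 of molecule B moves from 2.0 Å through 2.3 Å in the transition structure to 4.0 Å. A turn about C10-N7 of molecule B comes with the motion, and C11-C13 of molecule B turns as well on the way.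

How much does each climb cost? Barriers start from the first minimum, as gas-phase electronic energy. The energies read as a saddle point 11.5 kcal/mol above the start for molecule A and a climb of 17.1 kcal/mol to the saddle point for molecule B. Each barrier comes from one starting conformer only. Counted from the start, the final form of molecule A is 5.5 kcal/mol higher. OrbMol v2 was built to copy ωB97M-V with def2-TZVPD. The end of molecule B lies 5.8 kcal/mol above the start. The barrier of molecule B is 5.6 kcal/mol higher than that of molecule A. Keep both drawings side by side when reading that gap, with C6 opposite C13 and the pyridine ring opposite the benzene ring. These molecules differ in more than the groups next to the axis.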